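As drawn in `CC1(C)[N:8](C)[C@@H:1]1C>>CC1(C)[NH+:8](C)[C-:1]1C`, the nitrogen N8 carries a methyl group, and the neighbouring carbon C1 carries a methyl group and the hydrogen H1. The steps of one class all share one pattern of changing bonds between the same elements; in this step a hydrogen-nitrogen bond forms and a carbon-hydrogen bond breaks; the members are steps that start from one molecule, taken from two public data sets and computed anew. The sorting looks at the changing bonds and at which of them share an atom, at nothing beyond in the molecule; the members hold up to 9 non-hydrogen atoms. The reactant `C[C@H:1]1[N:8](C)C1(C)C` is a neutral aziridine, a three-membered ring of N8, C1 and a third atom, a carbon bearing two methyl groups. The molecule has four methyl groups in all. N8 is a tertiary amine nitrogen with three bonds to carbon and no formal charge. C1 is a stereocentre as drawn, its four substituents being H1, a methyl group, N8 and the dimethyl-substituted ring carbon, and H1 is the one hydrogen on any ring atom. In the step, C1-H1 breaks and N8-H1 forms, with H1 passing between two atoms that are bonded directly to each other. The product `C[C-:1]1[NH+:8](C)C1(C)C` has the former H1 on N8, which now bears a formal positive charge; C1 bears a formal negative charge and no stereo mark. The two formal charges stand on neighbouring ring atoms, and the molecule carries no net charge. Geometries from B3LYP-D3(BJ)/def2-SVP; on them electronic energies in the gas phase, barriers from the minimum at the reactant end of the path. The barrier of this step: 79.5 kcal/mol at B3LYP-D3(BJ)/def2-SVP; 77.2 kcal/mol at ωB97M-V/def2-TZVP; the move, -2.3 kcal/mol. The 223 steps of its class computed alike show -0.8 kcal/mol in the median for that change, eight of ten between -2.2 kcal/mol and +1.9 kcal/mol: this step lies under the lower end of that span. The class's median move, -0.8 kcal/mol, is smaller than the allowance, so it is the allowance that counts; for a next step of this class computed alike, add the class's median to its barrier at B3LYP-D3(BJ)/def2-SVP and allow 2.7 kcal/mol either way for the barrier at ωB97M-V/def2-TZVP: it held in eight of ten or more of these steps. Left as it stands, this step's 79.5 kcal/mol at B3LYP-D3(BJ)/def2-SVP lies 2.3 kcal/mol from its barrier at ωB97M-V/def2-TZVP; with the median added the sum reads 78.7 kcal/mol and misses by 1.5 kcal/mol: within the allowance; that allowance is the span's longer side from the median: a step can lie beyond the end nearer the median and within the allowance. The 223 steps counted include this step.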